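Notes to self on a methane loss from an enol-alkyne. What the forecaster could see: the drawn structures, the list of bonds that change, the level and the medium. What it could not see: any number from the calculation.

The reaction is `C=C([C:3]#[C:5][CH:7](C)[CH3:6])[OH:9]>>C=C1[C:3](=[C:5]=[CH:7]C)[O:9]1.[CH4:6]`. The reactant `C=C([OH:9])[C:3]#[C:5][CH:7](C)[CH3:6]` has a hydroxyl group, O9-H9, on the carbon next to the alkyne carbon C3. The other alkyne carbon, C5, is bonded to C7, and C7 holds the methyl carbon C6. Set beside the products `C=C1[O:9][C:3]1=[C:5]=[CH:7]C` and `[CH4:6]`, four bonds differ as drawn. O9-H9 breaks. C6-H9 forms. C7-C6 breaks, which gives methane. O9-C3 forms, which gives a three-membered ring. The triple bond C3-C5 drops to a double bond and C7-C5 rises to a double bond, so the product has two cumulated double bonds attached to the small ring. The reacting atoms H9, O9, C3, C5, C7 and C6 make a ring of six atoms at the saddle point.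

Now the forecast. The forecaster reasoned that the hydrogen has a long reach from oxygen to a methyl group with nothing on it to help. It thought that cutting a saturated carbon-carbon bond with methyl as the leaving fragment should be costly. It argued that closing oxygen onto C3 would give a small ring of high energy. The barrier was therefore expected to be very large. The forecaster held that the bonds broken are strong and that the bonds made are weak, which is mistaken for C6-H9, a strong C-H bond of methane. It concluded that the transition state would be late, and it expected the new bond to C6 to be advanced and the hydroxyl bond to be stretched there.

Next, the geometry. The calculation gives, for the four bonds, 1.35 Å for C6-H9 and 2.20 Å for O9-C3 and 1.30 Å for O9-H9 and 2.37 Å for C7-C6 at the transition state. A word on terms: by bond order is meant the Wiberg bond order in the IAO basis, by charge the IAO charge, at B3LYP-D3(BJ)/def2-SVP on the data set's geometries. On how far the hydrogen transfer stands: O9-H9 has made 52% of its change in bond order at the transition state, and C6-H9 has made 48% of its change in bond order. For the other two bonds: C7-C6 has made 65% of its change in bond order, and O9-C3 has made 19% of its change in bond order. For all four: on average the four forming and breaking bonds stand at 46% of their change in bond order. The calculation also gives a charge of -0.58 e on C6 and a charge of -0.44 e on O9.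

Now the energies. The convention: what follows is electronic energy at B3LYP-D3/TZVP in the gas phase wherever nothing else is named, with each barrier counted from the reactant as the data set optimised it on its own. The energies are the RGD1 data set's own, at B3LYP-D3/TZVP; the set assigned the saddle point to this reaction with a trained classifier and reports no path followed from it at a DFT level; bond orders and charges are ours, at B3LYP-D3(BJ)/def2-SVP on the data set's geometries. The calculation gives a barrier of 95.6 kcal/mol in electronic energy at B3LYP-D3/TZVP in the gas phase (above the reactant as the data set optimised it on its own). Between the two sides it gives a reaction energy of 46.8 kcal/mol in electronic energy at B3LYP-D3/TZVP in the gas phase (between the molecules of the two sides, each as the data set optimised it on its own). For the back reaction it gives a reverse barrier of 48.8 kcal/mol in electronic energy at B3LYP-D3/TZVP in the gas phase (above the separate products, each as the data set optimised it on its own).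

The verdicts, one by one. On the barrier: the blind forecast of 88.0 kcal/mol for the barrier in electronic energy at B3LYP-D3/TZVP in the gas phase (above the reactant as the data set optimised it on its own) came out 7.6 kcal/mol too low. On the look of the saddle point: the blind forecast that the transition state would be late does not hold: the transition state is central. On the new bond to the methyl carbon: the blind forecast of 1.35 Å for C6-H9 at the transition state came out exactly right, which counts as a hit. On the hydroxyl bond: the forecast of 1.30 Å for O9-H9 came out exactly right, which counts as a hit.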